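Set two rings side by side: `COC(=O)C1=CC=CCS1` and `C[Si](C)(C)CC1=CC=CCS1`. What has to be known about them before any energy is named? The answer starts with the atoms. Each is a six-membered ring of five carbons and one sulfur, and each carries one group on the ring carbon that is bonded to sulfur and also stands in a carbon-carbon double bond.

Does the same thing happen to both? The reaction as drawn for the methoxycarbonyl member is `COC(=O)[C:9]1=[CH:6][CH:3]=[CH:1][CH2:2][S:8]1>>COC(=O)[C:9](/[CH:6]=[CH:3]\[CH:1]=[CH2:2])=[S:8]`, and the other four members go through the same change at the same labelled atoms. One bond breaks, S8-C2, and the ring opens to a chain. No bond forms between atoms that were apart. S8-C9 rises to a double bond. C2-C1 rises to a double bond. C3-C6 rises to a double bond. C1-C3 drops to a single bond. C6-C9 drops to a single bond. The chain ends in a methylene group at C2 and in a carbon-sulfur double bond at C9.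

What differs, then, and where does it sit? The one varied place is the group on C9, itself a reacting atom. S8, the atom that gives up its bond to C2, is bonded directly to C9. Three members carry a benzene ring on C9: `Clc1cccc([C:9]2=[CH:6][CH:3]=[CH:1][CH2:2][S:8]2)c1`, `N#Cc1ccc([C:9]2=[CH:6][CH:3]=[CH:1][CH2:2][S:8]2)cc1` and `COc1ccc([C:9]2=[CH:6][CH:3]=[CH:1][CH2:2][S:8]2)cc1`. These three differ in the substituent on that ring, as their names say: 3-chlorophenyl, 4-cyanophenyl, 4-methoxyphenyl. In the methoxycarbonyl member a carbonyl carbon is attached to C9. In the (trimethylsilyl)methyl member a methylene group stands between C9 and silicon.

How high is the climb to open each ring? Any comparison of barriers needs a convention, and here barriers are counted from the reactant at its lowest located minimum; unless something else is named they are given in electronic energy, in the gas phase, at ωB97M-V/def2-TZVP//B3LYP-D3(BJ)/def2-SVP. The calculation spreads the five molecules over a range of 3.9 kcal/mol between the lowest and the highest value of the barrier in electronic energy above the reactant at its lowest located minimum at ωB97M-V/def2-TZVP//B3LYP-D3(BJ)/def2-SVP in the gas phase in the series. Where does each member stand inside that span? In rising order of the barrier in electronic energy above the reactant at its lowest located minimum at ωB97M-V/def2-TZVP//B3LYP-D3(BJ)/def2-SVP in the gas phase: the (trimethylsilyl)methyl member, 31.9 kcal/mol; the 4-methoxyphenyl member, 33.2 kcal/mol, and the 3-chlorophenyl member, 33.8 kcal/mol, and the 4-cyanophenyl member, 34.1 kcal/mol, about the same; the methoxycarbonyl member, 35.8 kcal/mol.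

A height leaves open where on the path the saddle point lies. How far has the breaking bond gone there? That question needs a definition: bond orders are Wiberg bond orders in the IAO basis, at B3LYP-D3(BJ)/def2-SVP. The transition state is late in all five members. For the two rings set side by side at the start, S8-C2 stands at 77% of its change in bond order at the transition state of the methoxycarbonyl member, and S8-C2 stands at 74% of its change in bond order at the transition state of the (trimethylsilyl)methyl member. Among the three members with a benzene ring, S8-C2 stands at 75% of its change in bond order at the transition state of the 3-chlorophenyl member, S8-C2 stands at 75% of its change in bond order at the transition state of the 4-cyanophenyl member, and S8-C2 stands at 75% of its change in bond order at the transition state of the 4-methoxyphenyl member.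

One quantity remains to be checked, the energy of the open chain against its ring. How far above the ring does each chain lie? In rising order of the reaction energy in electronic energy between the reactant and the product, each at its lowest located minimum at ωB97M-V/def2-TZVP//B3LYP-D3(BJ)/def2-SVP in the gas phase: the (trimethylsilyl)methyl member, 18.5 kcal/mol, and the 4-methoxyphenyl member, 19.0 kcal/mol, about the same; the 3-chlorophenyl member, 20.2 kcal/mol; the 4-cyanophenyl member, 21.5 kcal/mol; the methoxycarbonyl member, 25.3 kcal/mol. Does the reaction energy go along with the barrier here? Among the five members, in every pair that differs in both, the lower barrier in electronic energy above the reactant at its lowest located minimum at ωB97M-V/def2-TZVP//B3LYP-D3(BJ)/def2-SVP in the gas phase goes with the lower reaction energy between the reactant and the product, each at its lowest located minimum; in one further pair the barrier differs though the reaction energy does not.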